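The ethyl member: `C[CH2:1][OH:6].CC/[CH:9]=[N:3]/C>>C[CH:1]=[O:6].CC[CH2:9][NH:3]C`. The 3-pyridyl member: `C[CH2:1][OH:6].C/[N:3]=[CH:9]/c1cccnc1>>C[CH:1]=[O:6].C[NH:3][CH2:9]c1cccnc1`. The two reactions shown share their class: either one, taken from left to right as drawn, is an uncatalysed transfer of two hydrogens from an alcohol to an imine.

Both members start from the same alcohol, ethanol, whose C1 carries H1 and whose O6 carries H6, and both end in the same aldehyde, `C[CH:1]=[O:6]`. The second molecule on the left-hand side is an imine, with a double bond between C9 and N3 and a methyl group on N3. In its place the right-hand side has a secondary amine: `CC[CH2:9][NH:3]C` in the ethyl member and `C[NH:3][CH2:9]c1cccnc1` in the 3-pyridyl member. The same bonds change in both reactions. The right-hand side has two bonds to hydrogen that the left-hand side lacks, H1-C9 and H6-N3. H1-C1 and O6-H6 are gone. C1-O6 rises to a double bond, and C9-N3 drops to a single bond. The one group that is changed is the substituent on C9: an ethyl group, joined through its methylene carbon, in the ethyl member, and a 3-pyridyl ring, joined through a ring carbon with one ring carbon between that atom and the ring nitrogen, in the 3-pyridyl member. On the left-hand side this group sits on C9, an atom of the double bond to N3. On the right-hand side it sits on the same atom, which now also bears H1.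

What is compared throughout is the reaction energy at B3LYP-D3(BJ)/def2-SVP in the gas phase; lower means more negative or less positive, and a lower member is named only where the two differ by more than 1.0 kcal/mol; right-hand side less left-hand side, taken between the separate, relaxed molecules of the two sides: that is either member's reaction energy; the structures of reactants and products were optimised once, at B3LYP-D3(BJ)/def2-SVP, and their harmonic frequencies come from that level too; the zero-point-corrected energy of a molecule is its electronic energy together with what its harmonic vibrations hold at absolute zero. For the reaction energy in electronic energy the calculation returns -5.2 kcal/mol for the ethyl member and -2.7 kcal/mol for the 3-pyridyl member; the difference comes to 2.5 kcal/mol, and the lower value belongs to the ethyl member. The ethyl member's reaction energy in the zero-point-corrected energy amounts to -5.2 kcal/mol, the 3-pyridyl member's to -3.0 kcal/mol, so that the ethyl member lies 2.2 kcal/mol lower. Subtracting the ethyl member's reaction energy from the 3-pyridyl member's gives the energy of a formal exchange: the 3-pyridyl member's reaction forwards, the ethyl member's backwards. The ethyl member's reaction energy shifts by 0.0 kcal/mol between electronic energy and the zero-point-corrected energy; the 3-pyridyl member's shifts by -0.3 kcal/mol; the difference was +2.5 kcal/mol and becomes +2.2 kcal/mol: a change of 0.3 kcal/mol. For 133 pairs from 123 reactions of the class, this change of the kind of energy shifts a reaction energy by 0.3 kcal/mol and the difference within a pair by 0.2 kcal/mol, median sizes; in eight pairs out of ten the difference changes by at most 0.3 kcal/mol; of 91 pairs with a lower member in electronic energy, that member is still the lower in the zero-point-corrected energy in 90, the other one in none, and the call is too close in 1; this pair is part of that count. Looking ahead to the next pair of this class, take the difference in the zero-point-corrected energy to be its value in electronic energy: within 0.3 kcal/mol of that value eight times out of ten; the lower member stays the lower in 90 of 91 pairs that can be ranked; single reaction energies are shifted more, but less than twice as much: 0.3 kcal/mol against 0.2 kcal/mol in the median; the accuracy of the harmonic treatment is not what these counts test. For this pair the rule is off by 0.3 kcal/mol, a miss within the 0.3 kcal/mol that covers eight pairs in ten; and the ethyl member keeps the lower reaction energy from electronic energy to the zero-point-corrected energy.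

How often such an estimate holds was counted on some computed cases of the class; for further cases it may hold less often.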